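Let us start at the board. Three bonds have to change in `C1C[C:2](C2OCCO2)([C:8](=[O:6])[N-:9][Cl:5])C1>>C1C[C:2](C2OCCO2)([N:9]=[C:8]=[O:6])C1.[Cl-:5]`: C2-N9 forms, C2-C8 breaks and N9-Cl5 breaks.

We read the left side atom by atom. C2 belongs to the four-membered ring, along with three methylene carbons. It has four carbon neighbours: two in that ring, the carbon of the five-membered ring that stands between its two oxygens, and C8. C8 is a carbonyl carbon, double-bonded to O6, and its other partner is N9. N9 carries the negative charge and holds Cl5.

On the right, N9 stands on C2 in the place of C8. C8 has two neighbours, O6 and N9, and C8-N9 rises to a double bond. Cl5 stands alone as a halide ion. The step drawn here, read from left to right, is a Hofmann rearrangement of an N-haloamide anion to an isocyanate and a halide ion.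

So C2 exchanges C8 for N9 as a neighbour, and N9 exchanges Cl5 for C2. The two rings appear unchanged on both sides of the arrow.

For all that comes now, the setting, unless another is named: electronic energy, B3LYP-D3(BJ)/ma-def2-SVP (with p functions on hydrogen), a conductor-like polarizable continuum model of water, with a barrier measured from the minimum at the reactant end of the path; the geometries were optimised in that medium too. Also, by bond order is meant the Wiberg bond order in the IAO basis.

We put our eyes on N9, between C2 and Cl5. At 24% of the stretch of the path in which the bonds change, the electronic energy at B3LYP-D3(BJ)/ma-def2-SVP (with p functions on hydrogen) in a conductor-like polarizable continuum model of water is 12.0 kcal/mol above the minimum at the reactant end of the path, with C2-N9 at 2.22 Å (bond order 0.12), C2-C8 at 1.65 Å (0.73), N9-Cl5 at 2.27 Å (0.56).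

Where does the transition state lie? The transition state is reached at 35% of the stretch of the path in which the bonds change. In the calculation, the climb to it comes out as a barrier of 14.1 kcal/mol at B3LYP-D3(BJ)/ma-def2-SVP (with p functions on hydrogen) in a conductor-like polarizable continuum model of water, in electronic energy, above the minimum at the reactant end of the path. Right beside it stands a barrier of 21.3 kcal/mol at ωB97M-V/def2-TZVP//B3LYP-D3(BJ)/ma-def2-SVP (with p functions on hydrogen) in a conductor-like polarizable continuum model of water, in electronic energy, above the minimum at the reactant end of the path.

How far have the three forming and breaking bonds moved at that saddle point? At the transition state the three forming and breaking bonds stand, on average, at 42% of their change in bond order; under 40% counts as early and over 60% as late, so it is central; the per cent of the stretch measures something else, the place on the way.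

Which of the two bonds at N9 has come further there? At the transition state, C2-N9 is less advanced than N9-Cl5.

And how does C2-C8 stand against the bond to the chlorine? At the transition state, C2-C8 is less advanced than N9-Cl5.

Do the bonds at N9 change together or one after the other? Along the path N9-Cl5 changes before C2-N9. N9-Cl5 is half changed at 29% of the stretch of the path in which the bonds change, and C2-N9 is half changed at 56% of that stretch. The path runs in one stage.

Now we go past the saddle point and look again at C2, with N9 on one side and C8 on the other, and at Cl5. At 76% of the stretch of the path in which the bonds change, the electronic energy at B3LYP-D3(BJ)/ma-def2-SVP (with p functions on hydrogen) in a conductor-like polarizable continuum model of water is 15.7 kcal/mol below the minimum at the reactant end of the path, with C2-N9 at 1.68 Å (bond order 0.72), C2-C8 at 2.05 Å (0.12), N9-Cl5 at 2.89 Å (0.01).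

The path goes on beyond the point at 76% of that stretch: the energy there is still 34.5 kcal/mol above the minimum at the product end of the path. For the whole step the calculation gives a reaction energy of -50.2 kcal/mol at B3LYP-D3(BJ)/ma-def2-SVP (with p functions on hydrogen) in a conductor-like polarizable continuum model of water, in electronic energy, between the minima at the two ends of the path. On the same geometries the more reliable ωB97M-V/def2-TZVP gives this step a reaction energy of -42.8 kcal/mol.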